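Look at what sits on the reacting atoms in this reaction: `[H]/[N:2]=[CH:7]\C.C[N:5](C)[CH2:3][CH3:8]>>[CH2:8]=[CH2:3].C[CH:7]([NH2:2])[N:5](C)C`. In `[H]/[N:2]=[CH:7]\C`, N2 carries one hydrogen and a double bond to C7, and C7 carries a hydrogen and a methyl group. In `[CH3:8][CH2:3][N:5](C)C`, N5 carries two methyl groups and an ethyl group. C3 is the ethyl carbon bonded to N5, and C8 is the terminal carbon of that ethyl group, with H8 among its three hydrogens.

Now ask yourself what the drawing demands. Which bonds are made? N5-C7 forms, so the amine nitrogen lands on the carbon of the double bond, and H8-N2 forms, so that hydrogen lands on the other end of it. Which bonds go? C8-H8 breaks and C3-N5 breaks, and that frees C3 and C8 as ethylene. You can also read off two changes of order: C7-N2 drops to a single bond and C3-C8 rises to a double bond. Count the atoms that take part and you get N2, C7, N5, C3, C8 and H8, and the reacting atoms form a ring of six atoms at the transition state.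

What would you forecast from the drawing alone? The forecaster reasoned that nothing in this pair was strongly activated. It expected C7 to be a modest electrophile and N2 a modest base. The forecaster argued that the heavy cost would sit in cleaving C3-N5 and C8-H8 at once. The transition state would be neutral and would have no charge stabilization to pay for that. The forecaster inferred the height of the barrier from that cost. H8 should begin to move toward N2 as N5 leans onto C7. C3-N5 should let go only once charge had built at C7, and ethylene should leave at the end. So C8-H8 should change earlier than C3-N5. The forecaster judged the transition state to be central. It thought the two events too little out of step to split the path, and it expected a single continuous stage.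

Now walk the path and see what the atoms do. Before you take any energy, fix the ground rules: the level is B3LYP-D3(BJ)/def2-SVP in the gas phase and the energies are given in electronic energy, unless something else is named; a barrier is counted from the complex of the two partners. On bonds, note that the bond orders are of Wiberg's kind, in the IAO basis. Keep your eye on four bonds: the two new contacts N5-C7 and H8-N2, and the two old bonds C8-H8 and C3-N5. What do those four look like on the way up? In the calculation, at 24% of the stretch of the path in which the bonds change the electronic energy at B3LYP-D3(BJ)/def2-SVP in the gas phase is 23.0 kcal/mol above the complex of the two partners, with N5-C7 at 2.02 Å (bond order 0.27), H8-N2 at 1.83 Å (0.08), C8-H8 at 1.11 Å (0.87), C3-N5 at 1.48 Å (0.97).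

Which of these bonds moves when? Follow the hydrogen next, then the bond to the ethyl carbon. C8-H8 is half changed at 49% of the stretch of the path in which the bonds change, while C3-N5 is half changed at 68% of that stretch. On the sequence of the two breaking bonds, the blind forecast that C8-H8 would change before C3-N5 along the path holds: along the path C8-H8 changes before C3-N5. What of the two ends of the hydrogen's journey? Along the path C8-H8 and H8-N2 change together. And the new bond at C7? Along the path N5-C7 changes before C3-N5. How many stages does the path have? The blind forecast that the path would run in one stage holds: the path runs in one stage.

Where does the transition state lie? The transition state lies at 52% of the stretch of the path in which the bonds change. Regarding its position, the blind forecast that the transition state would be central holds: judged by how far the bond changes have come, the transition state is central. Look inside the ring at that saddle point. C8-H8 and H8-N2 are about equally far along at the transition state, and at the transition state, C3-N5 is less advanced than C8-H8.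

How high is the saddle? The calculation gives a barrier of 52.5 kcal/mol in electronic energy above the complex of the two partners at B3LYP-D3(BJ)/def2-SVP in the gas phase. Beside it stands a barrier of 54.2 kcal/mol in electronic energy above the complex of the two partners at ωB97M-V/def2-TZVP//B3LYP-D3(BJ)/def2-SVP in the gas phase. The blind forecast of 44.0 kcal/mol for the barrier in electronic energy above the complex of the two partners at B3LYP-D3(BJ)/def2-SVP in the gas phase was 8.5 kcal/mol too low.

Now go past the saddle and look at the same four bonds again. The calculation has it that at 99% of the stretch of the path in which the bonds change the electronic energy at B3LYP-D3(BJ)/def2-SVP in the gas phase is 23.6 kcal/mol above the complex of the two partners, with N5-C7 at 1.49 Å (bond order 0.93), H8-N2 at 1.01 Å (0.89), C8-H8 at 2.13 Å (0.03), C3-N5 at 2.22 Å (0.14). At 99% of that stretch the path is not yet at its end: the energy there lies 15.2 kcal/mol above the minimum at the product end of the path. The step comes with an 8.4 kcal/mol reaction energy in electronic energy between the minima at the two ends of the path at B3LYP-D3(BJ)/def2-SVP in the gas phase.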